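The bonds to be made and broken can be read from the step as drawn, `[H]/[O+:2]=[C-:4]/[C:1](=C)/[CH:7]=C(\C)O>>C=[C:1]=[C:4]([OH:2])/[CH:7]=C(\C)O`: C4-C7 is the new bond and C7-C1 is lost. A carbon-carbon bond forms, a carbon-carbon bond breaks, a carbon-carbon single bond becomes a double bond and a carbon-oxygen double bond becomes a single bond: this step and the other members of its class, steps that start from one molecule, taken from a public data set and computed anew, share this pattern of bonds. The class takes in which changing bonds share an atom and leaves out all else in a structure; in size the members go up to 10 non-hydrogen atoms. The reactant is an open-chain molecule. C4 is where the drawing places its formal negative charge: it has two neighbours, O2 and C1, and stands at one end of a double bond to O2, which carries the formal positive charge and one hydrogen. C1 is a branch point, holding C4, C7 and a methylene end joined to it by a double bond. C7 bears one hydrogen and is one end of a carbon-carbon double bond, and the other end of that bond bears a methyl group and a hydroxyl group, which makes this unit an enol. The group that travels is this whole alkenyl unit, attached through C7: it leaves C1 and arrives on C4. C4-O2 drops to a single bond and C4-C1 rises to a double bond. At the saddle point C1, C4 and C7 form a three-membered ring, with O2 outside it. The product is an allene: C1 stands between the methylene end and C4 with two double bonds, C4 bears a hydroxyl group and the alkenyl unit, and the formal charges are gone. Electronic energies in the gas phase, barriers from the minimum at the reactant end of the path; both levels on geometries from B3LYP-D3(BJ)/def2-SVP. 24.4 kcal/mol at M06-2X/def2-TZVP, 27.5 kcal/mol at ωB97M-V/def2-TZVP: this step's barrier moves by +3.1 kcal/mol between the two. Its class, 62 steps computed alike, has a median of +1.8 kcal/mol for that change, with eight of ten from +1.2 kcal/mol to +3.1 kcal/mol: this step lies at the upper edge of that span. The barrier at ωB97M-V/def2-TZVP of a next step computed alike is estimated by its barrier at M06-2X/def2-TZVP with the class's median added, give or take 1.3 kcal/mol: of the steps counted, eight of ten or more bear that out. Two distances for this step: 3.1 kcal/mol between its barriers at M06-2X/def2-TZVP and at ωB97M-V/def2-TZVP as they stand, 1.3 kcal/mol once the median is added (26.2 kcal/mol): the latter is within the allowance. This step belongs to the 62 steps counted.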